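`CC(=O)[C:5]1=[C:9](C)[C@@H:8]2CC[C@H:3]1[C:7]2=[O:4]>>CC(=O)[C:5]1=[CH:3]CC[CH:8]=[C:9]1C.[C-:7]#[O+:4]`

`C[C:5]1=[C:9](C)[C@@H:8]2CC[C@H:3]1[C:7]2=[O:4]>>C[C:5]1=[CH:3]CC[CH:8]=[C:9]1C.[C-:7]#[O+:4]`

Taken from left to right as drawn, the one reaction is a cheletropic loss of carbon monoxide from a cyclic ketone to a diene and so is the other.

In the acetyl member and the methyl member alike, the left-hand side is one molecule, a bicyclic ketone: a six-membered carbon ring contains C3, C5, C9, C8 and two methylene carbons, the carbonyl carbon C7 bridges C3 and C8, and C9 bears a methyl group. The right-hand side of each is two molecules: a six-membered ring diene, and carbon monoxide, which holds C7 and O4. The bond changes are common to the two members. C8-C7 and C3-C7 are gone on the right-hand side. C5-C3 and C8-C9, single bonds on the left-hand side, are double bonds on the right-hand side, and C5-C9, a double bond on the left-hand side, is a single bond there. C7-O4 is a double bond on the left-hand side and a triple bond on the right-hand side. One group is changed: C5 bears an acetyl group in the acetyl member and a methyl group in the methyl member, on both sides of each reaction. The group stands on an atom whose bonds change, and that atom is bonded to C3, one end of a bond that is gone.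

A reaction energy is, for both members, the difference between the separate, relaxed molecules of the two sides, left-hand side subtracted from right-hand side; the four numbers rest on the structures optimised in the gas phase; the level B3LYP-D3(BJ)/def2-SVP and electronic energy are common to the four reaction energies; lower means more negative or less positive, and a lower member is named only where the two differ by more than 1.0 kcal/mol.

The reaction energies in the gas phase are 14.6 kcal/mol (the acetyl member) and 12.9 kcal/mol (the methyl member): the methyl member is lower in reaction energy by 1.7 kcal/mol.

For the reaction energy in a conductor-like polarizable continuum model of acetonitrile the calculation returns 16.7 kcal/mol for the acetyl member and 15.1 kcal/mol for the methyl member; the methyl member's reaction energy is the lower of the two, by 1.6 kcal/mol.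

The methyl member's reaction energy less the acetyl member's equals the energy of an exchange on paper, in which the methyl member's reaction runs forwards and the acetyl member's backwards.

From the gas phase to the conductor-like model of acetonitrile, +2.1 kcal/mol is the shift of the acetyl member's reaction energy and +2.2 kcal/mol that of the methyl member's; the difference was -1.7 kcal/mol and becomes -1.6 kcal/mol: a change of 0.1 kcal/mol.

Within the class (320 counted pairs from 264 reactions), a reaction energy shifts by 2.3 kcal/mol in the median, a difference by 0.4 kcal/mol (sizes only); eight in ten differences change by 0.9 kcal/mol at most; of 192 pairs with a lower member in the gas phase, that member is still the lower in the conductor-like model of acetonitrile in 175, the other one in none, and the call is too close in 17; this pair was itself counted.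

If the pair is a new one of this class, carry the difference in the gas phase over unchanged; eight times out of ten the difference in the conductor-like model of acetonitrile lies within 0.9 kcal/mol of that; in 175 of the 192 ranked pairs the lower member stays the same; the 0.4 kcal/mol of a difference compares with 2.3 kcal/mol for a reaction energy on its own: at least double; the counts compare one setting with the other and give no verdict on the continuum model.

For this pair the rule is off by 0.1 kcal/mol, a miss within the 0.9 kcal/mol that covers eight pairs in ten; in the gas phase as in the conductor-like model of acetonitrile, the lower reaction energy belongs to the methyl member.

How often such an estimate holds was counted on some computed cases of the class; for further cases it may hold less often.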